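You begin with the ring of six atoms in which the bonds change, and you read it from the reaction as drawn: `C[N+:7]([B-:5](F)(F)[CH2:8][C:6](c1ccc(Cl)cc1)=[CH2:4])=[CH2:1]>>C[N:7]([B:5](F)F)[CH2:1][CH2:4][C:6](c1ccc(Cl)cc1)=[CH2:8]`. As drawn, from left to right, this step is a transfer of the allyl group from boron to the imine carbon within the adduct of an allylborane with an imine, over a ring of six, giving an aminoborane.

What stands on the left? One molecule, and you can walk its chain of ring atoms from end to end. C1 is a methylene end, double-bonded to N7. N7 carries a methyl group and a positive formal charge, and it is bonded to B5. B5 carries two fluorines and a negative formal charge, and it is bonded to C8, a methylene carbon. C8 is bonded to C6, which bears a para-chlorophenyl group and is double-bonded to C4, the second methylene end. C4 and C1 share no bond here, so the ring stands open between them.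

What stands on the right? One molecule again, an aminoborane with no formal charge on any atom: an open chain runs from N7 through C1 and C4 to C6, and C8 now ends the molecule as a methylene end. Which bond is new? C4-C1 forms, and it joins the two methylene ends of the left side. Which bond is gone? C8-B5 breaks, and B5 is left with three bonds. Around C6 the drawing changes too: C6-C8 rises to a double bond, and C4-C6 drops to a single bond. N7-C1 drops to a single bond as well.

Everything here is at B3LYP-D3(BJ)/def2-SVP in the gas phase, the geometries and harmonic frequencies too; a reaction energy here is the product side's energy less the reactant side's, taken between the reactant and the product, each at its lowest located minimum; in this class one molecule becomes another; for the free energies every species is an ideal gas at 1 atm and 298.15 K; the entropy term is minus the temperature times the change of entropy, product side less reactant side, a plus sign for entropy lost. The correction of this step is +2.6 kcal/mol: its reaction energy is -24.7 kcal/mol in electronic energy and -22.1 kcal/mol in free energy. The entropy term alone comes to +1.0 kcal/mol: as many molecules leave as entered, and what changes is mostly vibration; the remaining +1.6 kcal/mol of the correction comes from zero-point energy and thermal enthalpy. Across all classes, over 17,607 computed steps in which one molecule becomes another (none larger than 26 non-hydrogen atoms), the middle one of the corrections is +0.1 kcal/mol; four in five stay between -1.6 kcal/mol and +3.1 kcal/mol; so the rule by the count of molecules reads, for a step of no known class: its electronic reaction energy unchanged, with 3.0 kcal/mol as the margin. Counting this class alone, 192 steps give a median correction of +1.5 kcal/mol, four in five between +0.5 kcal/mol and +2.6 kcal/mol; this step's own correction lies at the upper end of that range. Knowing the class sharpens the estimate: add 1.5 kcal/mol to the electronic reaction energy of a further step to reach the one in free energy, margin 1.1 kcal/mol, that range's farthest reach from its median, which covers at least four in five of the counted steps; both margins are on the correction between the two kinds of energy, neither on the level's own error; the class's margin, 1.1 kcal/mol, is more than half of its median correction's 1.5 kcal/mol: the class's rule tells the sign of the correction rather than its size. Here the rule by the count of molecules leaves -24.7 kcal/mol as it stands, and the calculation gives -22.1 kcal/mol: a gap of 2.6 kcal/mol, inside that rule's margin of 3.0 kcal/mol. By the class's rule the estimate is -24.7 kcal/mol plus 1.5 kcal/mol, or -23.2 kcal/mol: a gap of 1.1 kcal/mol to the computed -22.1 kcal/mol, inside that rule's margin of 1.1 kcal/mol; the nearer estimate is the class's.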